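`C[S@@:3]([CH2:2][CH3:5])=[N:6]S(=O)(=O)c1cccc(Cl)c1`

Three bonds have to change here: H5-N6 forms, H5-C5 breaks and C2-S3 breaks, in the reaction `C[S@@:3]([CH2:2][CH3:5])=[N:6]S(=O)(=O)c1cccc(Cl)c1>>[CH2:5]=[CH2:2].C[S:3][NH:6]S(=O)(=O)c1cccc(Cl)c1`.

The step drawn here, read from left to right, is a syn elimination of a sulfilimine over five centres, the nitrogen taking the beta hydrogen, giving an alkene and a sulfenamide.

As a bench chemist I start with the one reactant, a neutral molecule built around sulfur S3. S3 carries a methyl group, an ethyl group and nitrogen N6, and the drawing joins S3 and N6 by a double bond. With those groups S3 is a stereocentre, and the drawing fixes its configuration. The ethyl group is attached through its methylene carbon C2. Its end carbon C5 has three hydrogens, and H5 is one of them. N6 has no hydrogen in the reactant. Beyond S3 it bears a sulfonyl group, whose sulfur holds two oxygens and a benzene ring, and that ring has a chlorine meta to the sulfonyl group.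

Read along the bonds, H5, C5, C2, S3 and N6 make an unbroken chain of five atoms, and the new bond H5-N6 joins its two ends. With C2-S3 lost, C5-C2 rises to a double bond, giving ethylene, in which C2 and C5 each bear two hydrogens. In the second product S3 is bonded to the methyl group and, by a single bond, to N6, and N6 now bears the former H5.

Geometries from B3LYP-D3(BJ)/def2-SVP; on them electronic energies in the gas phase, barriers from the reactant at its lowest located minimum.

23.0 kcal/mol at B3LYP-D3(BJ)/def2-SVP, 34.6 kcal/mol at ωB97M-V/def2-TZVP: this step's barrier moves by +11.6 kcal/mol between the two.

In its class 95 steps are computed alike, median move +11.3 kcal/mol; eight of ten moves range from +9.9 kcal/mol to +12.2 kcal/mol: this step lies inside that span.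

The class's median added to the barrier at B3LYP-D3(BJ)/def2-SVP estimates the barrier at ωB97M-V/def2-TZVP for a next step computed alike, 1.4 kcal/mol being the allowance: the sum lay that near in eight of ten or more of the steps counted.

By themselves this step's two barriers differ by 11.6 kcal/mol; the sum comes to 34.3 kcal/mol with the median, 0.3 kcal/mol away: within the allowance.

The 95 steps counted include this step.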